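`c1ccc([CH:7]=[N+:9]=[N-:4])cc1.C[C:5]#[CH:1]>>C[C:5]1=[CH:1][N:4]=[N:9][C@@H:7]1c1ccccc1`

`CC(C)(C)[CH:7]=[N+:9]=[N-:4].C[C:5]#[CH:1]>>CC(C)(C)[C@H:7]1[N:9]=[N:4][CH:1]=[C:5]1C`

The pair shown is made of two reactions of a single class: each time, from left to right as drawn, a 1,3-dipolar cycloaddition of a diazo compound to an alkyne.

One group is changed from one reaction to the other: the phenyl member has a phenyl ring where the tert-butyl member has a tert-butyl group. On the left-hand side of each stand two molecules. One is the diazo compound, a chain of C7, N9 and N4, with a formal positive charge on N9 and a formal negative charge on N4. The other is the alkyne, the same molecule in both members, with its triple bond between C5 and C1, a methyl group on C5 and a hydrogen on C1. On the right-hand side of each stands one molecule, a five-membered ring of C7, N9, N4, C1 and C5 that carries no formal charges. The right-hand side has two bonds that the left-hand side lacks: C7-C5 and N4-C1 are new. No link between two atoms is gone, but C7-N9 drops to a single bond, and C5-C1 is a double bond where it was triple. The changed group sits directly on C7 on both sides: on the left on the carbon end of the diazo chain, on the right on the ring carbon bonded to N9 and C5, an atom whose bonds change.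

For both members the reaction energy is taken between the separate, relaxed molecules of the two sides, right-hand side less left-hand side; what is compared throughout is the electronic reaction energy in the gas phase; reactants and products keep the structures optimised at B3LYP-D3(BJ)/def2-SVP, at whichever level their energy is computed; which member has the lower, that is the more negative, reaction energy is said only for differences above 1.0 kcal/mol.

The reaction energies at M06-2X/def2-TZVP are -46.5 kcal/mol (the phenyl member) and -52.0 kcal/mol (the tert-butyl member), so that the tert-butyl member lies 5.5 kcal/mol lower.

The phenyl member's reaction energy at ωB97M-V/def2-TZVP amounts to -52.3 kcal/mol, the tert-butyl member's to -56.9 kcal/mol; the difference comes to 4.6 kcal/mol, and the lower value belongs to the tert-butyl member.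

The difference, the tert-butyl member's reaction energy less the phenyl member's, is what a formal exchange would cost or give: the tert-butyl member's reaction forwards together with the phenyl member's backwards.

From M06-2X/def2-TZVP to ωB97M-V/def2-TZVP, -5.8 kcal/mol is the shift of the phenyl member's reaction energy and -4.9 kcal/mol that of the tert-butyl member's; the difference reads -5.5 kcal/mol at M06-2X/def2-TZVP and -4.6 kcal/mol at ωB97M-V/def2-TZVP and so changes by 0.9 kcal/mol.

For this class the count runs over 566 pairs, which draw on 491 reactions: the median sizes are 5.2 kcal/mol for the shift of a reaction energy and 0.4 kcal/mol for the change of a difference; in eight pairs out of ten the change stays at 0.7 kcal/mol or less; 446 pairs can be ranked at M06-2X/def2-TZVP, and at ωB97M-V/def2-TZVP the ranking is unchanged in 436, reversed in none and lost, as too close, in 10; the pairs counted for the class include this pair.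

For one more pair from the class, take the difference as it stands at M06-2X/def2-TZVP and use that value at ωB97M-V/def2-TZVP: eight pairs out of ten stay within 0.7 kcal/mol; of the 446 ranked pairs the ranking survives in 436; a difference changes by 0.4 kcal/mol in the median, a reaction energy on its own shifts by 5.2 kcal/mol: at least twice as much; what is measured is the change of level, not the error of either level.

For this pair the rule is off by 0.9 kcal/mol, a miss outside the 0.7 kcal/mol that covers eight pairs in ten; the tert-butyl member stays the lower member, at M06-2X/def2-TZVP and at ωB97M-V/def2-TZVP.

How often such an estimate holds was counted on some computed cases of the class; for further cases it may hold less often.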